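On the whiteboard we have `C/[N:2]=[C:4](C)/[N:6]=[CH:10]/C>>C[NH:2][C:4](C)=[N+:6]=[C-:10]C` and, beside it, `CO[C:5](=O)[C:1]#[N:12]>>CO[C:5](=O)[N+:12]#[C-:1]`. How close to each other do the barriers lie for the hydrogen shift from carbon to nitrogen along the chain of two carbon-nitrogen double bonds and for the turn of the cyano group into an isocyanide on the ester carbonyl, in electronic energy and in free energy?

We start with the first reaction and walk along its chain. At the left end a methyl group sits on N2. N2 is doubly bonded to C4, and C4 carries a methyl group of its own. From C4 a single bond runs on to N6, and N6 is doubly bonded to C10. C10 holds the third methyl group and the hydrogen H10. We have two carbon-nitrogen double bonds linked through one single bond, and nothing in the drawing is charged. We count the hydrogens while we are here: three methyl groups with three each, plus H10, which makes ten bonds to hydrogen, all of them to carbon.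

Now the change. H10 leaves C10 and arrives at N2. In labels, C10-H10 breaks and N2-H10 forms. The skeleton is redrawn around the move: C4-N2 drops to a single bond, and C4-N6 rises to a double bond. The double bond drawn between N6 and C10 is still drawn double on the right. On the product side N2 is an amine nitrogen with a methyl group, the former H10 and C4 around it. N6 has two double bonds and a formal positive charge. C10 keeps its methyl group and N6 and bears a formal negative charge. New at the end, then, are a bond from nitrogen to hydrogen, a cumulated pair of double bonds at N6, and a pair of opposite formal charges on the neighbours N6 and C10.

The second reaction starts from a methyl ester whose carbonyl carbon, C5, carries a cyano group. C5 has the methoxy oxygen, the carbonyl oxygen and C1 around it, and C1 is triply bonded to N12. The hydrogens here are the three of the methoxy methyl group, and they sit on a carbon whose bonds stay as they are. C5-C1 breaks and C5-N12 forms. The cyano group turns round on C5 and ends up held through its nitrogen end. The triple bond between C1 and N12 is drawn triple on both sides. The reacting atoms C5, C1 and N12 form a ring of three atoms at the saddle point. The product is the isocyanide: N12, bound to C5, has a formal positive charge, and the terminal C1 has a formal negative charge. The ester part is written identically on both sides.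

Read off the drawings, the two have some things in common. Each starts with a drawing free of formal charges and ends with a positive nitrogen next to a negative carbon. In each, one group changes its point of attachment. They also part ways in many respects. The first reaction has two nitrogen atoms and no oxygen, and it carries a single hydrogen from one end of the run C10, N6, C4, N2 to the other. The second reaction has two oxygen atoms and one nitrogen, and it swings a group of two atoms about one carbon. For the atoms at the ends of the changing bonds, one or more of the bonds that form or break in the first reaction end at a hydrogen atom, in the second reaction none does; both start from one molecule and end as one.

Each barrier is counted from the minimum at the reactant end of the path; all stand at ωB97M-V/def2-TZVP on geometries from B3LYP-D3(BJ)/def2-SVP in the gas phase. A frequency calculation at B3LYP-D3(BJ)/def2-SVP gives the zero-point and thermal terms; the temperature is 298.15 K. The first reaction's barrier in kcal/mol: electronic energy 43.8; with zero-point energy 41.0; enthalpy 40.9; free energy (harmonic, 1 atm) 41.0; free energy (low modes after Grimme, 1 M) 41.0. For the second reaction, in kcal/mol: 43.1 in electronic energy, 41.6 with zero-point energy, 41.5 as an enthalpy, 42.1 as a free energy (harmonic, 1 atm), 42.0 as a free energy (low modes after Grimme, 1 M). From 1 atm to 1 M neither free-energy barrier moves: in each reaction one species becomes one saddle point. What is left of the last step once the standard state is set aside, 0.0 in the first reaction and -0.1 kcal/mol in the second, is the low modes' treatment after Grimme.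

Back to the hydrogen shift and the cyano turn: in electronic energy and in free energy (low modes after Grimme, 1 M) alike the two barriers lie within 1.0 kcal/mol of each other. For the migrating hydrogen on one side of the board and the pivoting cyano group on the other, the calculation finds that zero-point energy shifts the first reaction's barrier by -2.8 and the second reaction's by -1.5 kcal/mol; 1.3 kcal/mol lies between the two steps, and the lower one is the first reaction's. Our count of hydrogens off the drawings comes back here: above 2,500 cm-1 the first reaction has ten modes in the reactant and nine at the saddle point, the second three and three; in both the first count equals the number of bonds to hydrogen atoms. In the hydrogen shift the bond to hydrogen that breaks is C10-H10. Split along the same line, of the two zero-point steps the modes above 2,500 cm-1 give -4.3 in the first reaction and +0.1 kcal/mol in the second, 4.4 kcal/mol apart, the lower in the first reaction; all other modes together give +1.5 in the first and -1.6 kcal/mol in the second. Looking beyond our board, as in 79 of 100 pairs of this kind, the reaction with a hydrogen among the atoms whose bonds form or break has the lower zero-point step. The modes above 2,500 cm-1 are the stretches of the bonds to hydrogen; in the first reaction the hydrogen whose bond breaks has no such stretch at the saddle point, and that stretch's zero-point energy comes off the barrier. Next we place the hydrogen shift among its relatives: among the 624 reactions from one molecule, where a hydrogen goes from carbon to nitrogen, the zero-point step has a median of -3.9 and its first and last tenth at -4.9 and -3.1 kcal/mol: the first reaction's, -2.8 kcal/mol, lies above the last. The cyano turn goes among its own relatives: among the 665 reactions from one molecule with no hydrogen among the atoms whose bonds form or break, whose changing bonds close a ring of three, the zero-point step has a median of -1.8 and its first and last tenth at -2.6 and -1.0 kcal/mol: the second reaction's, -1.5 kcal/mol, lies between these two tenths.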